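Read as drawn, `C[O:5][C@@:2](C)(O)/[N:9]=[CH:3]\O>>C[O:5][C@@H:3](O)/[N:9]=[C:2](\C)O` places three groups on C2 besides N9: a methyl group, a hydroxyl group and the methoxy oxygen O5. Across N9 stands C3, which carries a hydrogen and a second hydroxyl group and is joined to N9 by a double bond. C2 is a saturated carbon with four different neighbours, and C3 is part of the only double bond in the reactant. In the product the two carbons have exchanged roles: O5, with its methyl group, stands on C3, which keeps its hydrogen and hydroxyl group, and C2, which keeps its methyl and hydroxyl groups, is the carbon doubly bonded to N9. The two structures are neutral isomers, and N9 stays bonded to C2 and C3 on both sides of the arrow. C3-O5 forms and C2-O5 breaks in the same step; C3-N9 drops to a single bond and C2-N9 rises to a double bond. The stereocentre drawn at C2 in the reactant has its counterpart at C3 in the product. The hydroxyl hydrogens stay where they are drawn. C2, N9, C3 and O5 make up a ring of four atoms at the transition state.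

Turning to the calculation, the level is B3LYP-D3(BJ)/def2-SVP in the gas phase and the energies are given in electronic energy, unless something else is named; a barrier is counted from the minimum at the reactant end of the path. Throughout, by bond order is meant the Wiberg bond order in the IAO basis. The atom to watch along the path is O5, with its bonds to C3 and C2. In the calculation, 2% into the stretch of the path in which the bonds change, the electronic energy at B3LYP-D3(BJ)/def2-SVP in the gas phase stands at 15.2 kcal/mol above the minimum at the reactant end of the path; C3-O5 is 2.49 Å long (bond order 0.03), C2-O5 is 1.51 Å long (0.85).

Where does the transition state lie? The transition state comes at 53% of the stretch of the path in which the bonds change, and judged by how far the bond changes have come, the transition state is central. The path has a single stage. How high does the transition state stand? It carries a 46.6 kcal/mol barrier in electronic energy above the minimum at the reactant end of the path at B3LYP-D3(BJ)/def2-SVP in the gas phase. Beside it stands a 50.8 kcal/mol barrier in electronic energy above the minimum at the reactant end of the path at ωB97M-V/def2-TZVP//B3LYP-D3(BJ)/def2-SVP in the gas phase.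

Attention returns to O5 and to C3 and C2 on either side of it. Along the computed path, 75% into the stretch of the path in which the bonds change, the electronic energy at B3LYP-D3(BJ)/def2-SVP in the gas phase stands at 39.1 kcal/mol above the minimum at the reactant end of the path; C3-O5 is 1.78 Å long (bond order 0.62), C2-O5 is 2.17 Å long (0.14). The point at 75% of that stretch is not the path's end: its energy stands 44.6 kcal/mol above the minimum at the product end of the path. The calculation gives a reaction energy in electronic energy between the minima at the two ends of the path at B3LYP-D3(BJ)/def2-SVP in the gas phase that comes to -5.5 kcal/mol.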